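Look at the drawing with me: `[CH:2]#[N+:3][O-:9].CO[C:5]1=[CH:1]CCCC1>>CO[C@@:5]12CCCC[C@@H:1]1[O:9][N:3]=[CH:2]2`. On the alkene, C5 carries a methoxy group and C1, the other end of the double bond, carries one hydrogen; both atoms are members of a six-membered ring. On the other partner, C2 carries one hydrogen and is triple-bonded to N3, which bears a positive charge and is joined to O9, which bears a negative charge. The step drawn here, read from left to right, is a 1,3-dipolar cycloaddition of a nitrile oxide to an alkene.

What changes in the drawing? Two bonds form, C2-C5 and O9-C1. C5-C1 drops to a single bond, and C2-N3, triple on the left, is drawn double on the right. At the saddle point the reacting atoms form a ring of five atoms. That saddle point and the minima on both sides were optimised at B3LYP-D3(BJ)/def2-SVP in the gas phase; every other level you meet here is a single point on those geometries.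

Two questions are open. How high is the barrier at the geometry's own level? And how far does that number differ at the other levels?

For the energies, the level is B3LYP-D3(BJ)/def2-SVP in the gas phase and the energies are given in electronic energy, unless something else is named; a barrier is counted from the separated molecules. The calculation finds a barrier in electronic energy above the separated molecules at B3LYP-D3(BJ)/def2-SVP in the gas phase that comes to 15.3 kcal/mol. For the whole step, you have a reaction energy of -36.9 kcal/mol in electronic energy between the separate, relaxed molecules of the two sides at B3LYP-D3(BJ)/def2-SVP in the gas phase.

Now take the next level, B3LYP-D3(BJ)/6-31G(d). What does the saddle point cost there? You get a barrier in electronic energy above the separated molecules at B3LYP-D3(BJ)/6-31G(d)//B3LYP-D3(BJ)/def2-SVP in the gas phase that comes to 12.9 kcal/mol. The whole step comes with a reaction energy of -42.3 kcal/mol in electronic energy between the separate, relaxed molecules of the two sides at B3LYP-D3(BJ)/6-31G(d)//B3LYP-D3(BJ)/def2-SVP in the gas phase. And the shift? Going from B3LYP-D3(BJ)/def2-SVP to B3LYP-D3(BJ)/6-31G(d)//B3LYP-D3(BJ)/def2-SVP, in electronic energy in the gas phase, lowers the barrier, counted from the separated molecules, by 2.4 kcal/mol.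

One level remains: B3LYP/6-31G(d). What is the barrier now? Here you read a barrier in electronic energy above the separated molecules at B3LYP/6-31G(d)//B3LYP-D3(BJ)/def2-SVP in the gas phase that comes to 20.2 kcal/mol. For the whole step, the calculation has a reaction energy of -35.4 kcal/mol in electronic energy between the separate, relaxed molecules of the two sides at B3LYP/6-31G(d)//B3LYP-D3(BJ)/def2-SVP in the gas phase. How far is that barrier from the one at the geometry's own level? Going from B3LYP-D3(BJ)/def2-SVP to B3LYP/6-31G(d)//B3LYP-D3(BJ)/def2-SVP, in electronic energy in the gas phase, raises the barrier, counted from the separated molecules, by 5.0 kcal/mol.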